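`C[N@@+:8](c1ccccc1)([CH2:5][C:4]#[CH:6])[O-:7]>>C[N:8](c1ccccc1)[O:7][CH:6]=[C:4]=[CH2:5]`

`C[N@+:8](Cc1ccccc1)([CH2:5][C:4]#[CH:6])[O-:7]>>C[N:8](Cc1ccccc1)[O:7][CH:6]=[C:4]=[CH2:5]`

One class holds both reactions shown: taken from left to right as drawn, either one is a [2,3] shift of propargylamine N-oxides to O-allenyl hydroxylamines.

Both members share the same reacting atoms: the three carbons C5, C4 and C6, the oxygen O7 and the nitrogen N8, which bears a methyl group in each. On the left-hand side of each member, N8 carries a formal positive charge and four substituents: O7 with a formal negative charge, the methylene carbon C5, the methyl group and the varied group. C5 is bonded to C4, and C4 is joined to the terminal carbon C6 by a triple bond. On the right-hand side stands a neutral hydroxylamine with three substituents on N8, and O7 links N8 to an allene unit made up of C6, C4 and C5, with C5 as its methylene end. The new bond C6-O7 forms, and C5-N8 breaks. C4-C5 rises to a double bond, and C6-C4 drops to a double bond. The one group that is changed stands on N8, an atom whose bonds change, on both sides of each reaction. In the phenyl member a ring carbon is bonded to N8; in the benzyl member a methylene carbon is bonded to N8, and the ring is attached to that carbon.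

The four reaction energies are electronic energies, computed at B3LYP-D3(BJ)/def2-SVP; the four numbers rest on the structures optimised in the gas phase; right-hand side less left-hand side, taken between the reactant and the product, each at its lowest located minimum: that is either member's reaction energy; reaction energies are ranked with their signs, the more negative being the lower, and not ranked at 1.0 kcal/mol or less apart.

In the gas phase, -25.5 kcal/mol is computed as the reaction energy of the phenyl member, -17.6 kcal/mol as that of the benzyl member; the two differ by 7.9 kcal/mol, with the phenyl member the lower.

The reaction energies in a conductor-like polarizable continuum model of acetonitrile are -19.7 kcal/mol (the phenyl member) and -11.8 kcal/mol (the benzyl member); the two differ by 7.9 kcal/mol, with the phenyl member the lower.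

The difference, the benzyl member's reaction energy less the phenyl member's, is itself a reaction energy: that of a formal exchange, the benzyl member's reaction run forwards and the phenyl member's run backwards.

Putting the conductor-like model of acetonitrile in place of the gas phase shifts the phenyl member's reaction energy by +5.8 kcal/mol and the benzyl member's by +5.8 kcal/mol: the difference stays at +7.9 kcal/mol, the same to the tenth.

For 46 counted pairs from 36 reactions of the class, 0.4 kcal/mol is the median size of a difference's change, 6.5 kcal/mol that of a reaction energy's shift; in eight pairs out of ten the change is 0.9 kcal/mol or less; a lower member can be named in the gas phase in 25 pairs: in the conductor-like model of acetonitrile the same member is lower in 22, the other in none, and the call is too close in 3; this pair was itself counted for the class.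

For one more pair from the class, take the difference in the conductor-like model of acetonitrile to be its value in the gas phase: within 0.9 kcal/mol of that value eight times out of ten; of the 25 ranked pairs the ranking survives in 22; single reaction energies are shifted at least twice as much, 6.5 kcal/mol against 0.4 kcal/mol in the median; what is measured is the change of medium, not the error of the continuum model.

The rule holds exactly here: the difference is the same to the tenth at both settings; in the gas phase as in the conductor-like model of acetonitrile, the lower reaction energy belongs to the phenyl member.

How often such an estimate holds was counted on some computed cases of the class; for further cases it may hold less often.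

With the geometries unchanged, a better level, ωB97M-V/def2-TZVP, gives gas-phase reaction energies of -18.3 kcal/mol for the phenyl member and -11.7 kcal/mol for the benzyl member.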